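Which groups sit on or next to the reacting atoms in `CC(=O)[C:2]1=[CH:7][C@@H:11]2[C:6](Cl)=[CH:8][C@H:3]1[C:5](=O)[O:4]2>>O=[C:5]=[O:4].CC(=O)[c:2]1[cH:3][cH:8][c:6](Cl)[cH:11][cH:7]1`?

The step drawn here, read from left to right, is a retro-Diels-Alder loss of carbon dioxide from the bicyclic adduct of a 2-pyrone and an alkyne.

The two bonds that break end at C3 and C11, and each of these carbons carries one hydrogen. C3 is bonded to the carbonyl carbon C5 and stands next to C2, which bears the acetyl group. C11 is bonded to the ring oxygen O4 and stands next to C6, which bears the chlorine.

What is the reactant as a whole? Six carbons, C2, C7, C11, C6, C8 and C3, form a ring with two double bonds, C2-C7 and C8-C6. C3 and C11 stand opposite each other in that ring and are also linked by a lactone bridge of C5 and O4.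

What stands on the product side? There are two molecules: carbon dioxide, made of C5, O4 and the carbonyl oxygen, and para-chloroacetophenone, whose benzene ring is made of the same six carbons.

Which bonds are gone, and which are new? C3-C5 breaks and C11-O4 breaks. No new bond joins two atoms that were unbonded in the reactant. O4-C5 rises to a double bond. C3-C8, C3-C2, C6-C11 and C11-C7, single in the reactant, gain double-bond character. The two double bonds of the reactant ring become bonds of the benzene ring.

Electronic energies in the gas phase are used throughout; reaction energies are differences between the separate, relaxed molecules of the two sides; both levels are run on one set of geometries, from B3LYP-D3(BJ)/def2-SVP. From B3LYP/def2-SVP to B3LYP-D3(BJ)/def2-SVP this step's reaction energy goes from -54.5 kcal/mol to -49.0 kcal/mol, a shift of +5.5 kcal/mol. Among the 367 steps counted for this class, the median shift is +5.7 kcal/mol and eight of ten fall between +5.4 kcal/mol and +6.4 kcal/mol; this step is among those counted and lies inside that span. For a further step of this class, the reaction energy at B3LYP-D3(BJ)/def2-SVP is estimated as the one at B3LYP/def2-SVP plus 5.7 kcal/mol, with a margin of 0.7 kcal/mol, as far as that span reaches from the median; the margin tells how well the one level can stand in for the other in this class, not how accurate either is. For this step the rule yields -54.5 kcal/mol plus 5.7 kcal/mol, that is -48.8 kcal/mol, against -49.0 kcal/mol at B3LYP-D3(BJ)/def2-SVP, a gap of 0.2 kcal/mol, inside the margin.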